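`[CH2:7]=[N+:5]=[N-:9].FC(F)[C:4]#[CH:8]`

The ring in which the bonds change has five atoms: C7, N5 and N9 from diazomethane, `[CH2:7]=[N+:5]=[N-:9]`, and C4 and C8 from the alkyne, `FC(F)[C:4]#[CH:8]`. Sketch the two molecules side by side and the roles are plain. C7 is the methylene end of the diazo unit, N5 is its central nitrogen and N9 its terminal nitrogen. C4 is the alkyne carbon that carries the difluoromethyl group, and C8 is the alkyne carbon that carries a hydrogen.

Each end of the diazo unit has to find an end of the alkyne, and that gives a fork. One way, C7 bonds to C8 and N9 bonds to C4: `[CH2:7]=[N+:5]=[N-:9].FC(F)[C:4]#[CH:8]>>FC(F)[C:4]1=[CH:8][CH2:7][N:5]=[N:9]1`. The new ring is `FC(F)[C:4]1=[CH:8][CH2:7][N:5]=[N:9]1`, with the substituted carbon newly joined to nitrogen, and this is the substituted carbon at nitrogen path. The other way, C7 bonds to C4 and N9 bonds to C8: `[CH2:7]=[N+:5]=[N-:9].FC(F)[C:4]#[CH:8]>>FC(F)[C:4]1=[CH:8][N:9]=[N:5][CH2:7]1`. That ring is `FC(F)[C:4]1=[CH:8][N:9]=[N:5][CH2:7]1`, with the substituted carbon newly joined to carbon, and this is the substituted carbon at carbon path. On either path two new bonds form, C4-C8 drops from a triple to a double bond and C7-N5 drops to a single bond. Both rings hold the same atoms and differ in where the difluoromethyl group stands.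

Two things are open. How high is the barrier on each path? And what does each ring come to in energy against the starting molecules? The geometry comes before any energy. By bond order is meant the Wiberg bond order in the IAO basis, at B3LYP-D3(BJ)/def2-SVP. With that in hand, how far have the two new bonds come on each path?

Start with the substituted carbon at nitrogen path, where C7 meets C8 and N9 meets C4. The optimised structure shows lengths of 2.22 Å for C7-C8 and 2.40 Å for N9-C4 at the transition state of the substituted carbon at nitrogen path. In bond order, C7-C8 has covered 30% of the way to its product bond order, and N9-C4 has covered 19% of the way to its product bond order.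

Turn now to the substituted carbon at carbon path, where C7 meets C4 and N9 meets C8. Here the optimised structure has lengths of 2.21 Å for C7-C4 and 2.39 Å for N9-C8 at the transition state of the substituted carbon at carbon path. On the same bond-order scale, C7-C4 has covered 30% of the way to its product bond order, and N9-C8 has covered 21% of the way to its product bond order. As for the place of the saddle point on each path, the transition state is early in both paths.

Now the heights. Here the level is ωB97M-V/def2-TZVP//B3LYP-D3(BJ)/def2-SVP in the gas phase, energies are told in electronic energy and a barrier is measured from the separated molecules, save where something else is named. Both paths start from the same pair of molecules. On the barrier question, going from the substituted carbon at carbon path to the substituted carbon at nitrogen path raises the barrier in electronic energy above the separated molecules at ωB97M-V/def2-TZVP//B3LYP-D3(BJ)/def2-SVP in the gas phase by 2.1 kcal/mol, from 10.7 kcal/mol to 12.8 kcal/mol. With those two numbers in place, the substituted carbon at carbon path is favoured over the substituted carbon at nitrogen path, of the paths computed.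

The other open question was the energy of the two rings. The reaction energy in electronic energy between the separate, relaxed molecules of the two sides at ωB97M-V/def2-TZVP//B3LYP-D3(BJ)/def2-SVP in the gas phase on the substituted carbon at carbon path, -60.5 kcal/mol, and that on the substituted carbon at nitrogen path, -60.7 kcal/mol, are about the same. For a second pair of barriers, the barrier in electronic energy above the separated molecules at B3LYP-D3(BJ)/def2-SVP in the gas phase on the substituted carbon at carbon path, 7.1 kcal/mol, is lower than that on the substituted carbon at nitrogen path, 9.6 kcal/mol.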